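Let's start with what our forecaster could see: the two structures, the bonds that change, the level of theory, the medium and the question being asked. What could it not see? It had no energy, no length and no bond order from the calculation. You are in the same position, so take a moment with the step as drawn: `C[C:7](C)=[N+:2](c1c(F)c(F)c(F)c(F)c1F)[BH3-:5]>>C[CH:7](C)[N:2](c1c(F)c(F)c(F)c(F)c1F)[BH2:5]`.

The step drawn here, read from left to right, is a hydride shift from boron to carbon in the Lewis adduct of a borane and an imine. The step starts from the Lewis adduct of the borane and the imine, and the B-N bond stays; this calculation treats that adduct alone, in the gas phase.

What can you read off the drawing? B5 carries three hydrogens, one of them H5, and it bears the formal negative charge. N2 bears the formal positive charge. It is bonded to B5 and to the pentafluorophenyl ring, and it has a double bond to C7. C7 carries two methyl groups. On the right of the arrow, the former H5 sits on C7 and B5 keeps two hydrogens. B5-H5 breaks, H5-C7 forms, and C7-N2 drops to a single bond.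

How would you reason from there? The forecaster reasoned that the hydrogen had to travel a bent path from B5 to C7, over the single nitrogen between them. Such a bent path should cost energy even in a step expected to release it. The forecaster thought the pentafluorophenyl ring would make C7 a better hydride acceptor and so lower the barrier. The two methyl groups on C7 were expected to work against the transfer. The forecaster weighed these effects against each other and judged that they settled on one figure for the barrier.

And what should the transition state look like? The forecaster argued that a step releasing energy would normally have an early transition state. It reasoned that the bent bridge would outweigh this and give a central one. The forecaster pictured B5-H5 stretched beyond its resting value and H5-C7 still longer than a normal bond, and it guessed a length for each.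

Now to the calculation. What does the step cost?

What follows is electronic energy at ωB97M-V/def2-TZVP on geometries from B3LYP-D3(BJ)/def2-SVP in the gas phase wherever nothing else is named, with each barrier counted from the minimum at the reactant end of the path. For this hydride shift, the calculation arrives at a barrier of 27.7 kcal/mol in electronic energy above the minimum at the reactant end of the path at ωB97M-V/def2-TZVP//B3LYP-D3(BJ)/def2-SVP in the gas phase. The blind forecast of 28.0 kcal/mol for the barrier in electronic energy above the minimum at the reactant end of the path at ωB97M-V/def2-TZVP//B3LYP-D3(BJ)/def2-SVP in the gas phase lies 0.3 kcal/mol over the calculated value and counts as a hit.

And the whole step, from one end to the other? The computed balance is a reaction energy of -27.0 kcal/mol in electronic energy between the minima at the two ends of the path at ωB97M-V/def2-TZVP//B3LYP-D3(BJ)/def2-SVP in the gas phase.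

Let's go to the top of the climb. The optimised transition state is a saddle point with a single imaginary frequency of 221i cm-1. What moves in that mode? Of the stretching of the two forming and breaking bonds in the imaginary mode, H5-C7 makes up 99%, and of the stretching of the two forming and breaking bonds in the imaginary mode, B5-H5 makes up 1%. The path runs in two stages through a single transition state, with no minimum between them.

Where does the hydrogen stand at that point? Take its bond to boron. The optimised structures have B5-H5 measuring 1.23 Å at the reactant end of the path and B5-H5 measuring 1.24 Å at the transition state. The forecast of 1.38 Å for B5-H5 is 0.14 Å longer than the calculated value.

Now look at the carbon side of the same hydrogen. The computed path has H5-C7 measuring 1.10 Å at the product end of the path and H5-C7 measuring 2.12 Å at the transition state. The forecast of 1.42 Å for H5-C7 is 0.70 Å shorter than the calculated value.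

Lengths are one measure. What do the electrons do? Charges are IAO charges and bond orders are Wiberg bond orders in the IAO basis, at B3LYP-D3(BJ)/def2-SVP. Boron comes with -0.36 e on B5 at the reactant end of the path and -0.29 e on B5 at the transition state. For the carbon, you find 0.25 e on C7 at the reactant end of the path and 0.32 e on C7 at the transition state. The hydrogen in transit has -0.03 e on H5 at the reactant end of the path and -0.02 e on H5 at the transition state.

Next, the two bonds to N2. The transition state shows a bond order of 1.43 for C7-N2 and a bond order of 0.65 for B5-N2. And the two bonds to the hydrogen? The same structure has a bond order of 0.05 for H5-C7 and a bond order of 0.88 for B5-H5.

How far have those two bonds come? H5-C7 has covered 3% of the way to its product bond order, and B5-H5 has covered 8% of the way to its product bond order. The two forming and breaking bonds have made 5% of their change in bond order on average. The blind forecast that the transition state would be central does not hold: this is an early transition state.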